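Question: for the addition of `[H][H]` across the amide bond of `C=C[NH:6][C:5](C)=O`, giving `CC=O` and `C=CN`, how high is the barrier, and what does the transition state look like?

The forecaster pictured a single ring of four atoms as its opening thought on the structures. It reasoned that Ha would arrive at the carbonyl carbon C5 like a hydride and that Hb would arrive at N6 like a proton. The labelled reaction is `C=C[NH:6][C:5](C)=O.[H][H]>>C[CH:5]=O.C=C[NH2:6]`. Read off the drawn structures, four bonds change. C5-Ha forms and N6-Hb forms. Ha-Hb breaks and C5-N6 breaks. The four reacting atoms close a ring of four at the saddle point.

On the barrier, the forecaster argued that the hydrogen molecule is strongly bound and that it should offer no good acceptor orbital. It thought that a ring of four atoms would force poor overlap. The forecaster judged that the lone pair on N6 would be spread over both the carbonyl group and the vinyl group, so that N6 should be a mediocre acceptor for Hb. It assumed that the same delocalisation would stiffen C5-N6. The forecaster concluded that nothing in the structures would help, so the climb should be costly.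

On the geometry, the forecaster expected the hydrogen molecule to be stretched a good deal. It guessed that C5-Ha would be formed to a fair extent but long for such a bond. It thought that C5-N6 would be clearly elongated against its amide length, since cleavage of that bond should come after the hydrogen transfer. The forecaster inferred that the transition state would be late, with the greater part of the reorganisation expected to be done there.

Now the calculation, geometry first. The saddle point shows C5-Ha at 1.58 Å and N6-Hb at 1.28 Å and Ha-Hb at 1.06 Å and C5-N6 at 1.69 Å at the transition state. For what comes next, the bond orders are of Wiberg's kind, in the IAO basis and the charges are IAO charges, at B3LYP-D3(BJ)/def2-SVP on the data set's geometries. On the breaking bonds: the bond order of C5-N6 at the transition state, 0.66, is larger than that of Ha-Hb, 0.34. On the forming bonds: the bond order of N6-Hb at the transition state, 0.42, is larger than that of C5-Ha, 0.35. The charges on the two hydrogens come out as -0.18 e on Ha at the transition state and 0.22 e on Hb. On the share of change in each hydrogen's bonds: at the transition state, C5-Ha is less advanced than Ha-Hb, and N6-Hb and C5-N6 are about equally far along at the transition state. Over the whole ring, the four forming and breaking bonds have made 48% of their change in bond order on average at the transition state. The calculation also gives a synchronicity of 0.88 at the transition state.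

The energies need a convention: what follows is electronic energy at B3LYP-D3/TZVP in the gas phase wherever nothing else is named, with each barrier counted from the separate reactants, each as the data set optimised it on its own. The energies are the RGD1 data set's own, at B3LYP-D3/TZVP; the set assigned the saddle point to this reaction with a trained classifier and reports no path followed from it at a DFT level; bond orders and charges are ours, at B3LYP-D3(BJ)/def2-SVP on the data set's geometries. The calculation gives a barrier in electronic energy at B3LYP-D3/TZVP in the gas phase (above the separate reactants, each as the data set optimised it on its own) that comes to 68.6 kcal/mol. Between the two sides it gives a reaction energy of 5.3 kcal/mol in electronic energy at B3LYP-D3/TZVP in the gas phase (between the molecules of the two sides, each as the data set optimised it on its own). For the way back it gives a reverse barrier in electronic energy at B3LYP-D3/TZVP in the gas phase (above the separate products, each as the data set optimised it on its own) that comes to 63.3 kcal/mol.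

The verdicts come item by item. On the barrier: the blind forecast of 72.0 kcal/mol for the barrier in electronic energy at B3LYP-D3/TZVP in the gas phase (above the separate reactants, each as the data set optimised it on its own) lies 3.4 kcal/mol over the calculated value. On the bond from carbon to the incoming hydrogen: the blind forecast of 1.45 Å for C5-Ha at the transition state is 0.13 Å shorter than the calculated value and counts as a hit. On the amide bond: the forecast of 1.75 Å for C5-N6 is 0.06 Å longer than the calculated value and counts as a hit. On the position of the saddle point: the blind forecast that the transition state would be late does not hold: the transition state is central.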